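`C/[CH:1]=[CH:8]/[CH:4]=[CH2:9].O=C(C(F)(F)F)[CH:6]=[CH2:2]`

Both reactions join a four-carbon diene to the same ketone, `[CH2:2]=[CH:6]C(=O)C(F)(F)F`, in which C6 bears the carbonyl carbon and that carbonyl carbon bears a trifluoromethyl group. The two bonds that form are C9-C2, between the two unsubstituted terminal carbons, and C1-C6, and C4-C8 rises to a double bond in the six-membered ring of the product, while C1-C8, C4-C9 and C2-C6 drop to single bonds. One thing differs: the group on C1, methyl in `[CH2:9]=[CH:4]/[CH:8]=[CH:1]/C` and cyano in `[CH2:9]=[CH:4]/[CH:8]=[CH:1]/C#N`. The changed group sits directly on a reacting atom, with C1 at one end of a new bond and C6, bearing the ketone, at the other. In both members the reacting atoms form a ring of six atoms, with an endo transition state in which the ketone's carbonyl group is s-cis to the reacting C2-C6 double bond.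

From the structures, the forecaster reasoned that the ketone would make its molecule strongly electron-accepting. It expected the decisive interaction to run from the filled frontier orbital of the diene to the empty orbital of that partner. A methyl group on C1 should push density into the diene and narrow the orbital gap. A cyano group on C1 should pull density out of the diene and widen that gap. The forecaster concluded that the methyl member would have the lower barrier, and it guessed the size of the difference as well.

What follows is electronic energy at ωB97M-V/def2-TZVP on geometries from B3LYP-D3(BJ)/def2-SVP in the gas phase wherever nothing else is named, with each barrier counted from the separated molecules. On the direction of the effect, the blind forecast that the methyl member would have the lower barrier holds: the barrier in electronic energy above the separated molecules at ωB97M-V/def2-TZVP//B3LYP-D3(BJ)/def2-SVP in the gas phase for the methyl member, 10.8 kcal/mol, is lower than that for the cyano member, 14.4 kcal/mol. The blind forecast of 3.0 kcal/mol for the gap by which the methyl member would lie below the other, both barriers taken in electronic energy above the separated molecules at ωB97M-V/def2-TZVP//B3LYP-D3(BJ)/def2-SVP in the gas phase, came out 0.6 kcal/mol too small, which counts as a hit. Going from one member to the other, the barrier in electronic energy above the separated molecules at ωB97M-V/def2-TZVP//B3LYP-D3(BJ)/def2-SVP in the gas phase of the cyano member lies 3.6 kcal/mol above that of the methyl member.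

Now the two transition states. Charges are IAO charges and bond orders are Wiberg bond orders in the IAO basis, at B3LYP-D3(BJ)/def2-SVP. The bond to ask about is C1-C6, which starts at the changed carbon, and it is set here beside C9-C2. In this pair of bonds, at the transition state of the methyl member, C9-C2 is further along than C1-C6, and at the transition state of the cyano member, C9-C2 is further along than C1-C6. On the position along the path, the transition state is early in both members. At the two atoms of C1-C6, the charge on C1 at the transition state of the methyl member, -0.08 e, is more positive than that at the transition state of the cyano member, -0.17 e, and the charge on C6 at the transition state of the cyano member, -0.20 e, is more positive than that at the transition state of the methyl member, -0.23 e. The remaining measures of the reacting atoms come next: the two members are about the same in the mean share of their change in bond order that the two forming bonds have made, the charge on C9, the charge on C2 and the synchronicity, all at the transition state. At the end of the step, the reaction energy in electronic energy between the separate, relaxed molecules of the two sides at ωB97M-V/def2-TZVP//B3LYP-D3(BJ)/def2-SVP in the gas phase for the methyl member, -43.4 kcal/mol, is lower than that for the cyano member, -41.7 kcal/mol. A second pair of barriers stands last: the barrier in electronic energy above the separated molecules at B3LYP-D3(BJ)/def2-SVP in the gas phase for the methyl member, 2.7 kcal/mol, is lower than that for the cyano member, 6.1 kcal/mol.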